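I begin with what is drawn. The reactant is `c1n[n:4]([CH3:5])[c:3](=[O:7])o1`, a five-membered ring. N4 carries the methyl carbon C5. On one side of N4 sits the other ring nitrogen, on the other the carbonyl carbon C3. C3 bears the oxygen O7 outside the ring. The same molecule labelled for the second channel is `C[n:4]1n[cH:8][o:9][c:3]1=O`. There C3 is bonded to the ring oxygen O9, and O9 to the ring carbon C8, which carries a hydrogen.

Now the fork. In channel 1 the methyl group changes its partner: C5-N4 breaks and C5-O7 forms. The product is `c1n[n:4][c:3]([O:7][CH3:5])o1`, one molecule with a methoxy group on C3. The reacting atoms N4, C5, O7 and C3 make a ring of four atoms at the transition state. In channel 2 the ring itself comes apart: C8-O9 breaks, N4-C3 breaks, and N4-C8 forms. The product side is `C[N:4]1N=[CH:8]1` beside `O=[C:3]=[O:9]`, a three-membered ring and carbon dioxide, optimised in one structure. Here too the reacting atoms, N4, C8, O9 and C3, make a ring of four atoms at the transition state.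

What would one guess from this alone? The forecaster reasoned that the methyl shift would force C5 to be bound to nitrogen and oxygen at once. It thought that nothing on the ring would stabilise such an arrangement, and that a plain alkyl group could not spread out a developing charge. For the extrusion the forecaster pictured a more ordinary event, in which N4 and C8 would be close neighbours across the ring. It reasoned that the carbonyl group and the ring oxygen would take up the electrons of the breaking bonds into the nascent carbon dioxide. The forecaster expected that channel 2 would have the lower barrier, and it guessed a clear gap.

I need energies now, and their convention: barriers are counted from the reactant as the data set optimised it; unless something else is named they are given in electronic energy, in the gas phase, at ωB97X-D3/def2-TZVP. The energies at ωB97X-D3/def2-TZVP are those of the data set of Grambow, Pattanaik and Green; the set checked for each saddle point that the motion of the imaginary mode fits the bonds that change and reports no path followed down from any of them; bond orders, charges and any energy named at B3LYP-D3(BJ)/def2-SVP are ours, on the data set's geometries. On which barrier lies where: the blind forecast that channel 2 would have the lower barrier does not hold: the barrier in electronic energy at ωB97X-D3/def2-TZVP in the gas phase (above the reactant as the data set optimised it) on channel 2, 88.4 kcal/mol, is higher than that on channel 1, 87.2 kcal/mol. As for the size of the gap, the blind forecast of 8.0 kcal/mol for the gap by which channel 2 would lie below the other, both barriers taken in electronic energy at ωB97X-D3/def2-TZVP in the gas phase (above the reactant as the data set optimised it), came out 9.2 kcal/mol too large.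

I put the two barriers side by side once: the barrier in electronic energy at ωB97X-D3/def2-TZVP in the gas phase (above the reactant as the data set optimised it) of channel 2 lies 1.2 kcal/mol above that of channel 1. No winner is named among these channels: the data set holds further channels from this reactant that are not told here.

Next the two product sides. I commit to the comparison as computed: the reaction energy in electronic energy at ωB97X-D3/def2-TZVP in the gas phase (between the two sides as the data set optimised them) on channel 1, 24.3 kcal/mol, is lower than that on channel 2, 50.7 kcal/mol.

Now the saddle points themselves. One definition before I go on: by bond order is meant the Wiberg bond order in the IAO basis, by charge the IAO charge, at B3LYP-D3(BJ)/def2-SVP on the data set's geometries. I take channel 1. For its changing bonds, on average the two forming and breaking bonds stand at 50% of their change in bond order at the transition state of channel 1, and the transition state of channel 1 is central. On the methyl carbon's two bonds: at the transition state of channel 1, C5-N4 is further along than C5-O7. The methyl carbon and the oxygen show a charge of -0.17 e on C5 at the transition state of channel 1 and a charge of -0.46 e on O7.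

I turn to channel 2. There on average the three forming and breaking bonds stand at 31% of their change in bond order at the transition state of channel 2, and the transition state of channel 2 is early. On the two bonds at N4: at the transition state of channel 2, N4-C3 is less advanced than N4-C8. The departing fragment's atoms carry a charge of 0.59 e on C3 at the transition state of channel 2 and a charge of -0.40 e on O9, and the ring carbon has a charge of 0.32 e on C8.

How evenly do the bonds change in each? The answer: the synchronicity at the transition state of channel 1, 0.78, and that at the transition state of channel 2, 0.75, are about the same.

One atom that takes part in both channels is N4. I set its two charges side by side: the charge on N4 at the transition state of channel 1, -0.28 e, is more negative than that at the transition state of channel 2, -0.09 e. Does the charge on N4 go along with the barrier here?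

In this pair the lower barrier in electronic energy at ωB97X-D3/def2-TZVP in the gas phase goes with the more negative charge on N4 at the transition state.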